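Look first at which groups sit on the reacting atoms in this step: `C[N+:1](=[CH2:5])[N-:7]C(=O)c1ccccc1.C[C:6]#[CH:8]>>C[N:1]1[CH2:5][CH:8]=[C:6](C)[N:7]1C(=O)c1ccccc1`. The step drawn here, read from left to right, is a 1,3-dipolar cycloaddition of an azomethine imine to an alkyne.

What does the left-hand molecule hold? Its centre is a pair of bonded nitrogens. N1 carries the formal positive charge, a methyl group and a double bond to the methylene carbon C5. N7, joined to N1 by a single bond, carries the formal negative charge and a benzoyl group, attached through its carbonyl carbon.

And the other reactant? That is propyne, a molecule of three carbons. C6 and C8 share the triple bond; C6 carries a methyl group, and C8 carries one hydrogen.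

Which atoms are joined on the product side? You find C5-C8 as a new bond, so the methylene carbon is now tied to the hydrogen-bearing alkyne carbon. N7-C6 is the other new bond, and it ties the benzoyl-bearing nitrogen to the methyl-bearing alkyne carbon.

Which bonds are gone? No link between two atoms is lost outright; what goes is multiple bonding. C5-N1 drops to a single bond. C8-C6, triple on the left, is drawn double on the right.

What do you have at the end? The product is one molecule built on a five-membered ring of two adjacent nitrogens and three carbons. Neither formal charge remains on that side.

One set of geometries, optimised at B3LYP-D3(BJ)/def2-SVP, serves both levels; all energies are electronic energies in the gas phase; reaction energies are differences between the separate, relaxed molecules of the two sides. The reaction energy of this step is -55.6 kcal/mol at M06-2X/def2-TZVP, -58.8 kcal/mol at ωB97M-V/def2-TZVP; the shift is -3.2 kcal/mol. Among the 137 steps counted for this class, the shift has a median of -3.2 kcal/mol, eight of ten from -4.0 kcal/mol to -2.5 kcal/mol; among those counted, this step lies inside that span. As to a further step of the class, take 3.2 kcal/mol off its reaction energy at M06-2X/def2-TZVP to estimate the one at ωB97M-V/def2-TZVP; 0.8 kcal/mol is the margin (how far that span reaches from its median); it is the shift's spread that the margin measures: how near either level comes to the true value is another matter. On this step -55.6 kcal/mol less 3.2 kcal/mol gives -58.8 kcal/mol, which is the value computed at ωB97M-V/def2-TZVP to the tenth.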